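Where along its path does the saddle point of this step lie, and how does that position stand among the steps of its class and beside the reaction energy?

At the reactant end of the path, with every bond still as drawn, the molecule is `O=C([N-][N+]#Cc1ccccc1)c1ccoc1`, and the step from left to right is `c1ccc([C:9]#[N+:4][N-:3][C:1](c2ccoc2)=[O:5])cc1>>c1ccc(-[c:9]2[o:5][c:1](-c3ccoc3)[n:3][n:4]2)cc1`. As drawn, from left to right, this step is a ring closure of an N-acyl nitrile imine to a 1,3,4-oxadiazole.

The reactant holds an open chain of five atoms, in the order C9, N4, N3, C1, O5. C9 is joined to N4 by a triple bond. N4 carries the formal positive charge and N3 the formal negative charge. N3 bears no hydrogen and has single bonds to N4 and to C1. C1 is a carbonyl carbon, with a double bond to O5. C9 and O5 are the two ends of the chain, and in the reactant they share no bond.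

Next come the groups at the reacting atoms. C9 carries a phenyl ring, attached directly. C1 carries a furan ring, attached through the ring carbon one atom removed from the ring oxygen. That ring oxygen is a different atom from O5. N3 and N4 carry no group of their own: each is bonded within the chain alone.

Now the bonds. One bond forms: C9-O5 closes the chain into a ring. No bond breaks as drawn. C1-O5 drops to a single bond. N3-C1 rises to a double bond. C9-N4 goes from a triple bond to a double bond, with the ring of the product written in alternating bonds. N3 and N4 stay joined throughout.

The product is `c1ccc(-[c:9]2[n:4][n:3][c:1](-c3ccoc3)[o:5]2)cc1`, which holds a new five-membered ring with two nitrogen atoms, one oxygen atom and two carbon atoms, and it carries no formal charges. In it C9 is bonded to N4, O5 and the phenyl ring, and C1 to N3, O5 and the furan ring. The phenyl ring and the furan ring come through the step as they went in.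

Counted from the minimum at the reactant end of the path, the energies are electronic, at B3LYP-D3(BJ)/def2-SVP in the gas phase; how far a bond has come is measured by the share made of its change in Wiberg bond order from end to end of the path. 6.4 kcal/mol is the barrier, -31.8 kcal/mol the reaction energy. The saddle point in numbers: C9-O5 2.31 Å (bond order 0.21). There the forming bond has come 16% of its way; in its class, 44 steps computed alike, the median is 16% and eight of ten lie between 16% and 17%: this step lies at the lower edge of that span, within a point of its end. These steps split at their median reaction energy, -31.9 kcal/mol: the more downhill half has its saddle points at a median of 16%, the other half at 17%: within a point of each other: in this class the two halves do not part; this step is of the less downhill half. From class to class: of the 116 classes computed alike, the third whose median reaction energies are the most downhill (-107.7 kcal/mol to -31.9 kcal/mol) has its classes' saddle points at a median of 27%, the middle third 40%, the third at the uphill end (-6.0 kcal/mol to +37.8 kcal/mol) 51%; this step's class, at -31.9 kcal/mol, is of the first third; for related steps textbooks know this direction, the more downhill the earlier the saddle point, as the Hammond postulate. Within one point of the median of this step's class: there lie eight of ten or more of its steps, and so much a next step of the class has to allow for. On the same geometries the more reliable ωB97M-V/def2-TZVP gives this step a reaction energy of -40.2 kcal/mol. At ωB97M-V/def2-TZVP the median reaction energy for this step's class would be about -41 kcal/mol in place of -31.9 kcal/mol.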